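Here is the problem as it is set. You are given the reaction `C=[CH:4][CH:5]=O.[H]/N=[CH:3]\N>>C=[CH2:4].[H]/N=[C:3](\N)[CH:5]=O`. How high is the barrier, and how long are the four changing bonds at the transition state?

The RGD1 data set reports no path followed from this saddle point at a DFT level; it assigned the saddle point to this reaction with a trained classifier. The saddle point and the energies are the set's: electronic energies at B3LYP-D3/TZVP in the gas phase, each side as the set optimised it, each molecule on its own. Ours, at B3LYP-D3(BJ)/def2-SVP on the set's geometries, are the bond orders (Wiberg, IAO basis) and the IAO charges.

Begin with the drawn structures. In the reactant `C=[CH:4][CH:5]=O` the formyl carbon C5 is bonded to the vinyl carbon C4. In the reactant `[H]/N=[CH:3]\N` the carbon C3 sits between two nitrogen atoms and carries H3. What changes between reactants and products? C3-H3 breaks and C5-C4 breaks; H3-C4 forms and C3-C5 forms. The products are `C=[CH2:4]` and `[H]/N=[C:3](\N)[CH:5]=O`. Which atoms make up the reacting ring? C3, H3, C4 and C5, a ring of four atoms.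

What would you expect with nothing but these drawings? The forecaster reasoned that a hydrogen bridging two carbons, beside a carbon-carbon bond made and another broken in so tight a ring, should cost a great deal of energy. It thought that the nitrogen atoms on C3 would help only slightly and that the formyl group would not help the electron flow. For the geometry, the forecaster expected both carbon-carbon distances to be long and roughly balanced, and it expected the forming one to be somewhat the longer of the two.

Now the energies. For the climb the calculation finds a barrier of 75.5 kcal/mol above the separate reactants. The blind forecast of 62.0 kcal/mol for the barrier lies 13.5 kcal/mol under the calculated value. Between the two sides there is a reaction energy of -0.5 kcal/mol, and the way back has a reverse barrier of 75.9 kcal/mol above the separate products.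

How do the distances look? The optimised saddle point has lengths of 1.35 Å for H3-C4 and 1.89 Å for C3-C5 and 1.52 Å for C3-H3 and 1.74 Å for C5-C4 at the transition state. On the new carbon-carbon bond: the forecast of 2.15 Å for C3-C5 is 0.26 Å longer than the calculated value. And for the one that is given up, the forecast of 2.05 Å for C5-C4 is 0.31 Å longer than the calculated value.

How far has each bond come? C3-H3 has made 77% of its change in bond order, and H3-C4 has made 34% of its change in bond order. For the two carbon-carbon bonds, C3-C5 has made 49% of its change in bond order, and C5-C4 has made 42% of its change in bond order. The four forming and breaking bonds have made 51% of their change in bond order on average.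

The answer: a barrier of 75.5 kcal/mol above the separate reactants at B3LYP-D3/TZVP; H3-C4 at 1.35 Å and C3-C5 at 1.89 Å and C3-H3 at 1.52 Å and C5-C4 at 1.74 Å at the transition state.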